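A forecaster at this step has the drawn structures in front of it, along with the bonds that change, the level, the medium and the question asked; what it lacks is every number of the calculation. The step as drawn is `C[N:3]=[N+:1]=[N-:4].CN(C)C(=O)[C:9](C)=[CH2:6]>>CN(C)C(=O)[C@@:9]1(C)[N:4]=[N:1][N:3](C)[CH2:6]1`. The step drawn here, read from left to right, is a 1,3-dipolar cycloaddition of an azide to an alkene. Partner A is `C[N:3]=[N+:1]=[N-:4]`, which bears N1, N3 and N4, and partner B is `[CH2:6]=[C:9](C)C(=O)N(C)C`, which bears C6 and C9.

In partner A the methyl group is bonded to N3, N1 stands in the middle of the chain of three nitrogens, and N4 is the terminal atom. In partner B the double bond C6-C9 joins a methylene end, C6, to C9, which bears a methyl group and the dimethylamide group. Two bonds form, N3-C6 and N4-C9, and they close the five-membered ring of the product, made of N3, N1, N4, C9 and C6. In the drawn product C6-C9 drops to a single bond and N3-N1 drops to a single bond, while N1 and N4 are joined by a double bond on both sides. C9 ends up bonded to N4, C6, its methyl carbon and the carbonyl carbon of the amide. The reacting atoms form a ring of five atoms at the transition state, and the carbonyl group is s-cis, its oxygen on the same side of its bond to C9 as the double bond C6-C9.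

The forecaster reasoned that the conjugated carbonyl would leave the alkene electron-poor. It reasoned that the tertiary amide would be a weak acceptor and that the methyl group on C9 would push electron density back. The alkene should therefore be only mildly activated. The forecaster argued that the two substituents on C9 would make the approach of partner A demanding. The forecaster concluded that the barrier from the complex should be somewhat raised for these reasons. The bond to the unsubstituted methylene carbon should be the shorter one at the transition state. The forecaster expected the bond to C9 to be noticeably longer because that carbon would carry both a methyl group and the amide. The forecaster pictured a central transition state overall. Both forming distances should stand above those of formed bonds and yet within bonding range.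

The computed path settles these questions one at a time. Along it, the path runs in one stage, and its saddle point has a single imaginary frequency of 407i cm-1. Of the stretching of the two forming bonds in the imaginary mode, N3-C6 makes up 51%. At the methylene end the saddle point shows N3-C6 measuring 2.07 Å at the transition state. The forecast of 2.15 Å for N3-C6 is 0.08 Å longer than the calculated value and counts as a hit. At the carbon bearing the amide the optimised structure has N4-C9 measuring 2.31 Å. The forecast of 2.38 Å for N4-C9 is 0.07 Å longer than the calculated value and counts as a hit. The ring closes with N3-C6 measuring 1.46 Å at the product end of the path and N4-C9 measuring 1.50 Å.

Bonding comes next, and the charges are IAO charges and the bond orders are of Wiberg's kind, in the IAO basis, at B3LYP-D3(BJ)/def2-SVP. The new bonds stand at a bond order of 0.37 for N3-C6 at the transition state and a bond order of 0.28 for N4-C9. The drawn multiple bonds of the two partners stand at a bond order of 1.43 for N3-N1, a bond order of 1.51 for C6-C9 and a bond order of 2.13 for N1-N4. N3-C6 has covered 37% of the way to its product bond order, and N4-C9 has covered 29% of the way to its product bond order. The two forming bonds have made 33% of their change in bond order on average, with a synchronicity of 0.88 at the transition state. The blind forecast that the transition state would be central does not hold: this is an early transition state.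

The two alkene carbons come next: the path opens with C6 with a charge of -0.30 e at the reactant end of the path, and the saddle point shows C6 with a charge of -0.22 e at the transition state. The substituted carbon has C9 with a charge of -0.01 e at the reactant end of the path and C9 with a charge of -0.07 e at the transition state.

The remaining question is the cost of reaching this structure. Energies are given in electronic energy at ωB97M-V/def2-TZVP//B3LYP-D3(BJ)/def2-SVP in the gas phase and a barrier is counted from the complex of the two partners, unless something else is named. Each partner pays for its deformation, and the electronic distortion energy of partner B at B3LYP-D3(BJ)/def2-SVP in the gas phase, 10.8 kcal/mol, is smaller than that of partner A, 18.9 kcal/mol. Between the deformed partners the calculation has an electronic interaction energy of -15.8 kcal/mol between the two distorted partners at the transition state at B3LYP-D3(BJ)/def2-SVP in the gas phase. The 18.9 kcal/mol of electronic energy to distort partner A, the 10.8 kcal/mol of electronic energy to distort partner B and the electronic interaction energy of -15.8 kcal/mol between them add up to the barrier of 13.9 kcal/mol in electronic energy above the separated molecules at B3LYP-D3(BJ)/def2-SVP in the gas phase. The two ends of the path are separated by a reaction energy of -26.7 kcal/mol at ωB97M-V/def2-TZVP//B3LYP-D3(BJ)/def2-SVP in the gas phase, in electronic energy, between the minima at the two ends of the path. The climb to the saddle point comes out as a barrier of 25.7 kcal/mol at ωB97M-V/def2-TZVP//B3LYP-D3(BJ)/def2-SVP in the gas phase, in electronic energy, above the complex of the two partners. The blind forecast of 23.0 kcal/mol for the barrier in electronic energy above the complex of the two partners at ωB97M-V/def2-TZVP//B3LYP-D3(BJ)/def2-SVP in the gas phase lies 2.7 kcal/mol under the calculated value.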